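The forecaster looked at `C1CC([B:2](C2CCC2)[CH2:3][C:7]#[N:9])C1>>C1CC([B:2](C2CCC2)[N:9]=[C:7]=[CH2:3])C1` and thought first of the empty p orbital on boron. As drawn, from left to right, this step is a 1,3 shift of boron from carbon to nitrogen in alpha-boryl nitriles.

What do the drawings themselves settle? On the left, B2 carries two cyclobutyl rings and the methylene carbon C3. C3 is joined to C7, the carbon of the cyano group, and N9 ends the chain. On the right, B2 carries the same two rings and N9, and the chain N9, C7, C3 is drawn with two double bonds. The bond B2-N9 forms and the bond B2-C3 breaks. In the drawing, C3-C7 rises to a double bond, and C7-N9 goes from a triple bond to a double bond. Each cyclobutyl ring keeps its four carbons on both sides.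

How could boron cross from C3 to N9? The forecaster mistakenly reasoned that the empty p orbital would accept the electron pair of the carbon-boron bond as that bond broke; that pair in fact goes into the new C3-C7 π bond, and the empty orbital accepts a pair from the nitrogen end. It expected the nitrogen lone pair to swing toward boron once the nitrile bent. The transition state should have B2 bridging C3 and N9. The chain C3, C7, N9 should be bent below linear so that both ends could reach boron at once.

What would such a crossing cost? The forecaster judged that bending the nitrile would carry a price. It also expected boron to have to span the gap between the two ends. A bridging shift of this kind should cost more than the facile allyl-type boron migrations. It reasoned that the cyclobutyl groups would nudge the barrier up a little. The forecaster inferred a figure for the barrier from these costs.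

Where should boron stand at the top of that climb? The forecaster expected boron to be roughly equidistant from the two ends. It expected B2-C3 to be a bit longer than B2-N9. It guessed a length for each of the two bonds. The forecaster concluded that the transition state would be central.

How high is the barrier in the calculation? Unless something else is named, barriers are counted from the reactant at its lowest located minimum and given in electronic energy, in the gas phase, at PBE0-D3(BJ)/def2-TZVP//B3LYP-D3(BJ)/def2-SVP. The calculation gives a 25.4 kcal/mol barrier in electronic energy above the reactant at its lowest located minimum at PBE0-D3(BJ)/def2-TZVP//B3LYP-D3(BJ)/def2-SVP in the gas phase. The blind forecast of 27.0 kcal/mol for the barrier in electronic energy above the reactant at its lowest located minimum at PBE0-D3(BJ)/def2-TZVP//B3LYP-D3(BJ)/def2-SVP in the gas phase lies 1.6 kcal/mol over the calculated value and counts as a hit.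

And the two ends of the step? The step as a whole comes with a reaction energy that comes to -2.3 kcal/mol in electronic energy between the reactant and the product, each at its lowest located minimum at PBE0-D3(BJ)/def2-TZVP//B3LYP-D3(BJ)/def2-SVP in the gas phase.

Now the bond to carbon. The path opens with B2-C3 measuring 1.61 Å at the reactant end of the path. Then comes B2-C3 measuring 2.12 Å at the transition state. The forecast of 1.88 Å for B2-C3 is 0.24 Å shorter than the calculated value.

What of the bond to nitrogen? The computed path has B2-N9 measuring 1.69 Å. The forecast of 1.82 Å for B2-N9 is 0.13 Å longer than the calculated value and counts as a hit. At the transition state, though, boron stands nearer to N9 and farther from C3 than the guess of roughly equal distances had it. The path closes with B2-N9 measuring 1.40 Å at the product end of the path.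

What do the charges add? Bond orders are Wiberg bond orders in the IAO basis and charges are IAO charges, at B3LYP-D3(BJ)/def2-SVP. Boron carries a charge of 0.34 e on B2 at the reactant end of the path and a charge of 0.31 e on B2 at the transition state. The methylene carbon carries a charge of -0.41 e on C3 at the reactant end of the path and a charge of -0.37 e on C3 at the transition state. The nitrogen carries a charge of -0.26 e on N9 at the reactant end of the path and a charge of -0.26 e on N9 at the transition state.

How far have the bonds come at the saddle point? The two bonds to boron stand at a bond order of 0.62 for B2-N9 and a bond order of 0.41 for B2-C3. The chain beside them has a bond order of 1.41 for C3-C7 and a bond order of 2.18 for C7-N9. Along the path the bonds change in one stage. B2-N9 has made 48% of its change in bond order at the transition state, and B2-C3 has made 64% of its change in bond order. The two forming and breaking bonds have made 56% of their change in bond order on average. The blind forecast that the transition state would be central holds: the transition state is central.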